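`CC(=O)[N-:1][N+:7](C)=[CH2:4].O=[N+]([O-])[CH:3]=[CH2:9]`

Question: which atoms of the two reactants become bonded in this step, and what does the product hold at those atoms?

As drawn, an acetyl group sits on N1, a methyl group on N7 and a nitro group on C3, while C4 and C9 are unsubstituted methylene ends: `CC(=O)[N-:1][N+:7](C)=[CH2:4].O=[N+]([O-])[CH:3]=[CH2:9]>>CC(=O)[N:1]1[N:7](C)[CH2:4][CH2:9][C@H:3]1[N+](=O)[O-]`. The step drawn here, read from left to right, is a 1,3-dipolar cycloaddition of an azomethine imine to an alkene.

The dipole is `[CH2:4]=[N+:7](C)[N-:1]C(C)=O`. In it, N1 carries the formal negative charge, N7 carries the formal positive charge, and N7 is double-bonded to C4. The alkene is nitroethene, `[CH2:9]=[CH:3][N+](=O)[O-]`, with a double bond between C3 and C9; C3 also bears one hydrogen. The product, `CC(=O)N1[C@H]([N+](=O)[O-])CCN1C`, is a single molecule built on a saturated five-membered ring that holds two neighbouring nitrogen atoms.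

Two bonds form. The new bond C4-C9 joins the methylene end of the dipole to the methylene end of the alkene, and the new bond N1-C3 joins the acetyl-bearing nitrogen to the carbon that bears the nitro group. C4-N7 drops to a single bond, and C9-C3 drops to a single bond. N1 and N7 are formally neutral on the product side. C3 is a stereocentre in the product, drawn with one configuration.

A reaction energy here is the product side's energy less the reactant side's, taken between the separate, relaxed molecules of the two sides; energies, geometries and harmonic frequencies alike come from B3LYP-D3(BJ)/def2-SVP, gas phase; throughout this class two molecules become one. A correction of +4.8 kcal/mol leads from this step's reaction energy of -50.7 kcal/mol in electronic energy to -45.9 kcal/mol with zero-point energy. The correction is a change in zero-point energy, the energy that every vibration keeps even at absolute zero: two molecules end as one, so free motion has turned into further vibrations, and the product side holds more zero-point energy. Leaving the class aside and counting all 22,029 computed steps in which two molecules become one, none larger than 28 non-hydrogen atoms, the correction has a median of +4.5 kcal/mol, and four in five lie between +3.4 kcal/mol and +5.6 kcal/mol; a step of an unknown class can go by this: add 4.5 kcal/mol to its electronic reaction energy, give or take 1.1 kcal/mol. That margin comes from the classes counted, most of them cycloadditions, and holds less often outside them. +4.7 kcal/mol is the median correction of 238 counted steps of this one class; four in five of them lie from +4.3 kcal/mol to +5.1 kcal/mol; the step told here stands inside that range. The finer rule puts the reaction energy with zero-point energy of a further step of the class at its electronic reaction energy plus 4.7 kcal/mol, margin 0.4 kcal/mol (how far that range reaches from its median); both margins are on the correction between the two kinds of energy, neither on the level's own error. This step by the coarser rule: -46.2 kcal/mol, against -45.9 kcal/mol from the calculation, a gap of 0.3 kcal/mol, inside that rule's margin of 1.1 kcal/mol. The class's rule yields -50.7 kcal/mol plus 4.7 kcal/mol, that is -46.0 kcal/mol, and leaves 0.1 kcal/mol to the computed -45.9 kcal/mol: inside the class's margin of 0.4 kcal/mol; on this step the class's rule is the closer of the two.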